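The forecaster could see two drawn molecules, the product, and the list of bonds that change. It could see no energy, no optimised geometry and no bond order. What it had to say was how high the barrier is, how long the two new bonds are at the saddle point, and where on the way that saddle point lies.

What do the drawings show? The whole reaction is `Br[c:4]1[cH:6][cH:5]o[cH:1]1.O=C(C(F)(F)F)[CH:8]=[CH2:2]>>O=C(C(F)(F)F)[C@@H:8]1[C@H:1]2O[C@H:5]([CH:6]=[C:4]2Br)[CH2:2]1`, and partner A is `Br[c:4]1[cH:6][cH:5]o[cH:1]1`, which bears C1, C4, C5 and C6, and partner B is `[CH2:2]=[CH:8]C(=O)C(F)(F)F`, which bears C2 and C8. Partner A is a ring of five atoms with one oxygen, and its bromine sits on C4. Partner B carries a ketone with a trifluoromethyl group on C8, while C2 is a bare methylene end. Two bonds form, C5-C2 and C1-C8. The reacting atoms make a ring of six atoms at the transition state, which is endo with partner B s-cis.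

How did the reasoning on the barrier go? The forecaster reasoned that the ring of partner A would give up a stabilisation of its own on the way to the bicyclic product. It expected this to make the climb steeper than for an open-chain counterpart. The forecaster argued that the trifluoromethyl ketone should pull down the empty orbital of the alkene, and that this should ease the climb again. The forecaster thought that the bromine would hold partner A back somewhat.

What did it say of the two lengths? The forecaster reasoned that the ketone should make C2 the electrophilic end of the alkene. It expected C5-C2 to be the closer contact at the saddle point. It expected C1-C8 to stay further apart, since to the forecaster both of its carbons carried substituents, which is a mistake: only C8 carries one, and C1 is an unsubstituted ring CH.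

Where did it place the saddle point? The forecaster judged that a strongly pulling partner should bring the transition state early. It thought that the stabilisation given up by the ring could push it toward the middle, but it committed to early.

Now the geometry. The optimised saddle point has a C5-C2 distance of 1.88 Å at the transition state. For this contact, the forecast of 2.10 Å for C5-C2 is 0.22 Å longer than the calculated value. The other new bond appears with a C1-C8 distance of 2.60 Å. The forecast of 2.55 Å for C1-C8 is 0.05 Å shorter than the calculated value and counts as a hit. At the far side of the path the structure shows a C5-C2 distance of 1.56 Å at the product end of the path and a C1-C8 distance of 1.60 Å.

How far have the bonds come? A convention is needed for this question: the bond orders are of Wiberg's kind, in the IAO basis and the charges are IAO charges, at B3LYP-D3(BJ)/def2-SVP. By that measure C5-C2 has made 59% of its change in bond order at the transition state, and C1-C8 has made 21% of its change in bond order. Over the pair, the two forming bonds have made 40% of their change in bond order on average. On the place of the saddle point along the way, the blind forecast that the transition state would be early does not hold: this is a central transition state.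

Which way does charge move? In the calculation partner A has given up 0.24 e of charge at the transition state. The orbitals of the separate molecules give the background, since the gap from the HOMO of partner B to the LUMO of partner A at B3LYP-D3(BJ)/def2-SVP, 7.8 eV, is larger than the gap from the HOMO of partner A to the LUMO of partner B at B3LYP-D3(BJ)/def2-SVP, 3.9 eV.

What remains is the height of the climb. Its convention is this: the level is ωB97M-V/def2-TZVP//B3LYP-D3(BJ)/def2-SVP in the gas phase and the energies are given in electronic energy, unless something else is named; a barrier is counted from the separated molecules. A split of the climb into parts is available at the level of the geometry, where the 17.1 kcal/mol of electronic energy to distort partner A, the 13.1 kcal/mol of electronic energy to distort partner B and the electronic interaction energy of -22.7 kcal/mol between them add up to the barrier of 7.5 kcal/mol in electronic energy above the separated molecules at B3LYP-D3(BJ)/def2-SVP in the gas phase. The method matters for the number, and the computed saddle point stands with a barrier in electronic energy above the separated molecules at ωB97X-D/def2-TZVP//B3LYP-D3(BJ)/def2-SVP in the gas phase that comes to 14.5 kcal/mol. The reference value is a barrier in electronic energy above the separated molecules at ωB97M-V/def2-TZVP//B3LYP-D3(BJ)/def2-SVP in the gas phase that comes to 13.0 kcal/mol. Set against that value, the blind forecast of 17.5 kcal/mol for the barrier in electronic energy above the separated molecules at ωB97M-V/def2-TZVP//B3LYP-D3(BJ)/def2-SVP in the gas phase lies 4.5 kcal/mol over the calculated value.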